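Student: How close can somebody come to this isopropyl shift with nothing but the drawn structures?

Let me begin with what the forecaster could see, and what not. It had the reactant `[H]/[O+]=[C-:1]/C(=[NH2+])[N:8]([CH2-:2])[CH:6](C)C` and the product `C[CH:6](C)/[C:1](O)=C(/N)[N:8]=[CH2:2]`, the list of bonds that change, and the method to be used. It had no number from the calculation. The drawings show this: in the reactant, C6 of the isopropyl group is bonded to N8, which also bears the methylene carbon C2. C1 carries a formal negative charge and sits two bonds from N8, with one carbon in between. In the product C6 is bonded to C1. So C6-C1 forms and C6-N8 breaks, and the reacting atoms make a ring of four atoms at the saddle point.

Now the reasoning. The forecaster pictured C6 bridging both termini, and it expected both partial bonds to be long and weak. It reasoned that the collapse of the formal charges into a neutral product should help the shift. It also thought that a secondary alkyl group with poor overlap to both termini at once should be costly, and from these two considerations it guessed its barrier. For the lengths, the forecaster expected the breaking bond to be stretched beyond a normal single bond, and it expected the forming contact to be the longer of the two. The forecaster assumed that both bonds would be about equally changed, so it guessed a central transition state.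

Next, the calculation, geometry before energy. The saddle point shows C6-C1 at 2.59 Å and C6-N8 at 2.24 Å at the transition state. A word on terms: by bond order is meant the Wiberg bond order in the IAO basis, by charge the IAO charge, at B3LYP-D3(BJ)/def2-SVP on the data set's geometries. The calculation gives a bond order of 0.31 for C6-C1 at the transition state and a bond order of 0.29 for C6-N8. On how far each has changed: C6-C1 stands at 28% of its change in bond order, and C6-N8 stands at 69% of its change in bond order. So the breaking bond is further along than the forming one, whereas the forecaster had assumed that they would be about equally changed. For the pair: on average the two forming and breaking bonds stand at 48% of their change in bond order. The methylene side of N8 takes part as well, and the calculation gives a bond order of 1.69 for C2-N8.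

For the energies a convention is needed: the level is B3LYP-D3/TZVP in the gas phase and the energies are given in electronic energy, unless something else is named; a barrier is counted from the reactant as the data set optimised it on its own. The RGD1 data set reports no path followed from this saddle point at a DFT level; it assigned the saddle point to this reaction with a trained classifier; the energies, at B3LYP-D3/TZVP, are the set's own, and the bond orders and charges are ours, at B3LYP-D3(BJ)/def2-SVP on the set's geometries. The calculation gives a barrier of 39.3 kcal/mol in electronic energy at B3LYP-D3/TZVP in the gas phase (above the reactant as the data set optimised it on its own). Between the two sides it gives a reaction energy in electronic energy at B3LYP-D3/TZVP in the gas phase (between the molecules of the two sides, each as the data set optimised it on its own) that comes to -53.1 kcal/mol. For the way back it gives a 92.5 kcal/mol reverse barrier in electronic energy at B3LYP-D3/TZVP in the gas phase (above the product as the data set optimised it on its own).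

Now the verdicts, item by item. On the forming bond: the blind forecast of 2.20 Å for C6-C1 at the transition state was 0.39 Å too short. On the breaking bond: the forecast of 2.05 Å for C6-N8 was 0.19 Å too short. On the look of the saddle point: the blind forecast that the transition state would be central holds: the transition state is central. On the height: the blind forecast of 36.0 kcal/mol for the barrier in electronic energy at B3LYP-D3/TZVP in the gas phase (above the reactant as the data set optimised it on its own) was 3.3 kcal/mol too low.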